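`c1(c(n(-c2ccccc2)nc1)NC(=O)c1nn2c(nc(-c3occc3)cc2C(Cl)(F)F)c1)[C:4](=[CH2:1])OCC.F[C:5](F)F`

How close do C1 and C5 stand at the saddle point when the trifluoromethyl radical adds to this substrate, and how high is the barrier? The reaction as drawn is `c1(c(n(-c2ccccc2)nc1)NC(=O)c1nn2c(nc(-c3occc3)cc2C(Cl)(F)F)c1)[C:4](=[CH2:1])OCC.F[C:5](F)F>>c1(c(NC(c2nn3c(nc(-c4occc4)cc3C(F)(Cl)F)c2)=O)n(-c2ccccc2)nc1)[C:4](OCC)[CH2:1][C:5](F)(F)F`. The step is an attack of a carbon radical on the methylene carbon of a vinyl arene.

Read the structures first. One bond forms, C1-C5, between the methylene carbon C1 of the substrate and the radical carbon C5, which bears three fluorine atoms. C1-C4 is drawn double in the substrate and falls to a single bond in the product. C4 carries the ethoxy group and a pyrazole ring; this ring has a phenyl group on nitrogen and an amide nitrogen on the carbon next to the one joined to C4. In the product, C4 is drawn as the radical centre.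

Two questions about geometry come next. How wide is the gap between C1 and C5 at the saddle point? And how long is C1-C4 there, compared with its length on either side?

In the reactants, the computed structure shows C1-C4 at 1.33 Å at the reactant end of the path. The saddle point shows C1-C5 of length 2.58 Å in the transition structure, together with C1-C4 measuring 1.34 Å in the transition state. On the other side stand C1-C5 measuring 1.52 Å at the product end of the path and C1-C4 measuring 1.49 Å at the product end.

What is the barrier, and where does the step finish? For the energies, gas-phase electronic energy is meant, measured from the two partners' complex. The neural network potential OrbMol v2 produced the energies and geometries. The calculation finds a barrier of 2.6 kcal/mol. For the whole step there is a reaction energy that comes to -38.1 kcal/mol from the first minimum to the last. Only one starting conformer and arrangement of the partners was followed. The potential imitates ωB97M-V/def2-TZVPD.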